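`FC(F)[C:8]#[N+:3][S-:4].CC[C:9](C1CC1)=[O:7]`

Which bonds have to be made and broken at C8, C9, S4 and O7 in `FC(F)[C:8]#[N+:3][S-:4].CC[C:9](C1CC1)=[O:7]>>CC[C@@:9]1(C2CC2)[C:8](C(F)F)=[N:3][S:4][O:7]1`? The step drawn here, read from left to right, is a 1,3-dipolar cycloaddition of a nitrile sulfide to a carbonyl group. This way round is one of two ways in which these two partners could add; calculation alone does not settle which way such partners take in an experiment.

Which molecules meet? One partner is the nitrile sulfide: a difluoromethyl group stands on C8, C8 is triply bonded to N3, and N3 is bonded to the terminal S4. N3 carries a formal positive charge and S4 a formal negative charge. The other partner is a ketone: C9 is double-bonded to O7 and bears an ethyl group and a cyclopropyl group.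

Which bonds change? Two bonds form: C8-C9 joins the nitrile carbon to the carbonyl carbon, and S4-O7 joins the sulfur end to the carbonyl oxygen. None breaks. C9-O7 drops to a single bond. C8-N3, triple in the nitrile sulfide, is a double bond in the product.

What does the product look like? C9, C8, N3, S4 and O7 make a five-membered ring with no formal charges. C9 now bears four different groups and is drawn in one configuration.

The geometries are those optimised in the gas phase, and a solvent model enters by single-point energies on them; each barrier stands above the separated molecules; all barriers rest on electronic energies from B3LYP-D3(BJ)/def2-SVP. From the gas phase to a conductor-like polarizable continuum model of acetonitrile this step's barrier goes from 13.9 kcal/mol to 17.4 kcal/mol, and the shift is +3.5 kcal/mol. Looking at all 49 counted steps of this class, the same change of medium shifts the barrier by +3.8 kcal/mol in the median, and by +2.1 kcal/mol to +5.4 kcal/mol in eight of ten; this step does not belong to those counted and lies within that span; most steps with a note of their own were left out of such counts, and so was this one. Turning to a further step of this class, the estimate of the barrier in the conductor-like model of acetonitrile is the value in the gas phase plus 3.8 kcal/mol; the margin on that is 1.7 kcal/mol, the farthest that the span runs from its median; the margin is on the shift alone, not on how true the continuum model is. Taking this step as the case, 13.9 kcal/mol plus 3.8 kcal/mol is 17.7 kcal/mol, and the calculation in the conductor-like model of acetonitrile has 17.4 kcal/mol, a distance of 0.3 kcal/mol, inside the margin; had nothing been added, 3.5 kcal/mol would lie between the two.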